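`CC(=O)O[C:5]1=[CH:2][S:4][C@H:6]1C>>CC(=O)O/[C:5]([CH:2]=[S:4])=[CH:6]\C`

`C[C@H:6]1[S:4][CH:2]=[C:5]1c1ccco1>>C/[CH:6]=[C:5](\c1ccco1)[CH:2]=[S:4]`

Read from left to right, both reactions drawn here are of one class: each is a four-electron ring opening of a 2H-thiete.

The two structures differ in one group, the substituent on C5: an acetoxy group, attached through its single-bonded ester oxygen, in the acetoxy member, and a furan ring, attached through the ring carbon next to the furan oxygen, in the 2-furyl member. Everything else is drawn alike, apart from the handedness at C6, which is opposite in the two reactants and does not affect the barriers. Each reactant is a four-membered ring of C2, S4, C6 and C5, with a double bond between C2 and C5. C2 carries one hydrogen; C6 carries one hydrogen and a methyl group and is the stereocentre of the ring. The acetoxy member and the 2-furyl member share the same bond changes as drawn. S4-C6 breaks, and it is the one bond that breaks; no new bond forms between atoms that were unconnected. S4-C2 rises to a double bond, C5-C6 rises to a double bond, and C2-C5 drops to a single bond. The changed group sits on neither end of the breaking bond: C5 is directly bonded to C6, and the bond from C5 to the group is drawn unchanged. Each product is an open chain running S4, C2, C5, C6, with the methyl group on C6 and the substituent on C5.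

All barriers here are electronic energies from one level, B3LYP-D3(BJ)/def2-SVP; both members' barriers are counted from the reactant at its lowest located minimum; one set of geometries, from the gas phase, serves both media; at 1.0 kcal/mol or less a gap counts as too close to call.

In the gas phase one finds a barrier of 23.0 kcal/mol for the acetoxy member and of 21.7 kcal/mol for the 2-furyl member, a gap of 1.3 kcal/mol with the 2-furyl member as the lower.

In a conductor-like polarizable continuum model of toluene the calculation gives 22.3 kcal/mol for the acetoxy member and 21.3 kcal/mol for the 2-furyl member; the gap, 1.0 kcal/mol, is too close to call.

From the gas phase to the conductor-like model of toluene the acetoxy member's barrier moves by -0.7 kcal/mol and the 2-furyl member's by -0.4 kcal/mol: the gap (the 2-furyl member's barrier less the acetoxy member's) goes from -1.3 kcal/mol to -1.0 kcal/mol and so moves by 0.3 kcal/mol.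

Taking the counted pairs of the class together, 114 pairs of 91 reactions, a gap moves by 0.2 kcal/mol in the median where a barrier moves by 0.6 kcal/mol (sizes alone), and by 0.5 kcal/mol or less in eight pairs of ten; where the gap is called in the gas phase, in 72 pairs, the order holds in the conductor-like model of toluene in 69, turns in none and is too close to call in 3; this pair is one of those counted.

If a further pair of this class is in question, take the gap in the gas phase as the estimate of the gap in the conductor-like model of toluene, usually to within 0.5 kcal/mol; a barrier by itself moves by 0.6 kcal/mol in the median, at least twice as far as a gap (0.2 kcal/mol); none of these numbers says how accurate the continuum model is.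

This pair's own move of the gap, 0.3 kcal/mol, lies within the 0.5 kcal/mol that covers eight cases of ten; the 2-furyl member has the lower barrier in the gas phase; in the conductor-like model of toluene the two are too close to call.

How often such an estimate holds was counted on some computed cases of the class; for further cases it may hold less often.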